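Which groups sit on the reacting atoms of `CC(=O)c1cc[c:1]([O:8]/[C:7](C(F)(F)F)=[N:4]/C)cc1>>CC(=O)c1cc[c:1]([N:4](C)[C:7](C(F)(F)F)=[O:8])cc1`?

As drawn, from left to right, this step is a Chapman rearrangement.

What stands around C1 in the reactant? C1 is a carbon of a benzene ring, and both ring carbons beside it bear hydrogen. The ring carbon opposite C1 bears an acetyl group. C1 is bonded to O8, the oxygen that links the ring to C7.

What stands around C7 and N4 on that side? C7 carries a trifluoromethyl group and is double-bonded to N4, and N4 bears a methyl group. The reactant is an aryl imidate, in which C1, O8, C7 and N4 form an open chain with C1 and N4 at its ends.

What does the product hold at these atoms? N4 is bonded to C1, to C7 and to the methyl group, and C7 is double-bonded to O8. The product is an amide with its nitrogen on the ring.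

Which bonds change between the two? C1-N4 forms, joining the two ends of the chain, and C1-O8 breaks. O8-C7 rises to a double bond, and C7-N4 drops to a single bond. Reactant and product are isomers, one molecule on each side, and neither drawing carries a formal charge.

The barriers told here are electronic energies, all at B3LYP-D3(BJ)/def2-SVP; the zero of every barrier is the reactant at its lowest located minimum; the geometries are those optimised in the gas phase, and a solvent model enters by single-point energies on them. This step's barrier is 41.8 kcal/mol in the gas phase and 40.3 kcal/mol in a conductor-like polarizable continuum model of toluene; that makes a shift of -1.5 kcal/mol. With 151 steps of this class counted, a median shift of -1.1 kcal/mol is found, and a span of -1.9 kcal/mol to -0.6 kcal/mol for eight of ten; this step, itself counted, lies within that span. Where a further step of this class comes in, take 1.1 kcal/mol off its barrier in the gas phase to estimate the one in the conductor-like model of toluene, plus or minus 0.8 kcal/mol, the farthest that the span runs from its median; such a margin leaves the continuum model's own error aside; with 0.8 kcal/mol of margin on 1.1 kcal/mol, eight cases of ten share the sign of the shift, while its size runs from -1.9 kcal/mol to -0.6 kcal/mol. On the present step 41.8 kcal/mol less 1.1 kcal/mol comes out at 40.7 kcal/mol, beside 40.3 kcal/mol computed in the conductor-like model of toluene, a distance of 0.4 kcal/mol, inside the margin; the barrier in the gas phase, left as it is, lies 1.5 kcal/mol from the value computed in the conductor-like model of toluene.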